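`[NH:1]([c:4]1[c:5](c(-c2ccccc2)cs1)C#N)[C:3]([c:2]1c(=[O:6])[nH]c2ccccc2c1)=[O:7]`

The part that moves is C3-N1, the bond from the carbonyl carbon to the nitrogen. A student asks: what does it take to swing that bond round?

`[NH:1]([c:4]1[c:5](c(-c2ccccc2)cs1)C#N)[C:3]([c:2]1c(=[O:6])[nH]c2ccccc2c1)=[O:7]`

Read the drawing outward from that bond: C3 carries O7 and is bonded to C2 of the quinolinone ring, with O6 on the neighbouring ring carbon, while N1 carries H1 and C4 of the thiophene ring, whose neighbour C5 bears the cyano group. What happens here is a rotation around the carbon-nitrogen bond in an N-aryl amide. The side of O7 is held by H1 at the outset and by C4 at the finish. The coordinates and energies were obtained with OrbMol v2, which is a neural network potential.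

The forecaster, holding only the drawing, read the start as the less favoured cis-type amide, with C4 lying toward the quinolinone ring and the rings crowding each other enough to force at least a part of the system out of the amide plane. The finish looked like the usual trans amide, where H1 could reach O6 in a hydrogen bond that held the acyl ring in plane, while O7 could sit against the thiophene sulfur. Those gains, added to the normal trans preference and the relief of crowding, led the forecaster to place the end well below the start. The barrier was judged lower than for a simple amide, as the cyano group made the thiophene pull on the nitrogen lone pair, the acyl ring was mistakenly thought to compete for it too (that ring is cross-conjugated and can only compete with the lone pair for the carbonyl), and the strained start already sat raised in energy. At the saddle point the forecaster pictured that lone pair leaving the carbonyl system and the nitrogen pyramidalising, which took the axis toward a single bond.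

Now for the calculation. The scale is gas-phase electronic energy, from the starting form, unless noted. The path takes a climb of 10.8 kcal/mol in electronic energy to the saddle point and a barrier of 11.1 kcal/mol in free energy at 298 K, Grimme's treatment of low modes. The path began from one starting conformer. The guess of 12.5 kcal/mol for the barrier in electronic energy proved 1.7 kcal/mol too high. The same saddle point also gives 16.5 kcal/mol in electronic energy for the reverse step.

Where does the molecule end up? The second minimum sits 5.7 kcal/mol below the first in electronic energy. The free energy of the step at 298 K comes to -5.6 kcal/mol. For end minus start in electronic energy the guess was -10.0 kcal/mol, 4.3 kcal/mol too low. The potential mimics ωB97M-V in def2-TZVPD.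

How does the bond itself respond? At the outset C3-N1 is 1.38 Å, at the top 1.45 Å, at the finish 1.37 Å. The guess of 1.43 Å for the axis at the saddle point was 0.02 Å too short. C3-O7 is 1.21 Å at the outset, 1.19 Å at the top and 1.21 Å at the finish. At the outset C3-C2 is 1.50 Å, at the top 1.49 Å, at the finish 1.50 Å. What happens at the nitrogen? The angle sum at N1 is 360° at the outset, about 335° at the top and 360° at the finish.

How does the turn read in angles? The torsion angle O7-C3-N1-H1 reads 117° at the top, against about 5° at the outset and about 175° at the finish. The dihedral angle O7-C3-N1-C4 is about -170° at the outset, -116° at the top and about -5° at the finish. At the top both groups on N1 lean away from O7, one on each face of the carbonyl plane. How far is H1 from O6 along the way? At the outset H1···O6 is 3.9 Å, at the top 2.2 Å, at the finish 1.8 Å. Do the neighbouring bonds take part? C4-N1 turns as well on the way, and C3-C2 turns as well on the way. The tilt about C4-N1, counted from flat, reads about 30° at the top, against about 50° at the outset and about 60° at the finish. Just one of the two ways over the top was computed.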